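What could the forecaster see? It saw the structures, the bonds that change, the level and the medium, and it saw no number of the calculation. The step as drawn is `COC[C@@:4]([CH2:7]OC)([O-:8])[C:6](C)=[O:9]>>COC[C:4](=[O:8])[C@:6](C)([CH2:7]OC)[O-:9]`. As drawn, from left to right, this step is an alpha-ketol rearrangement of an alkoxide, a carbon group passing from the carbinol carbon to the carbonyl carbon.

Read off the drawing, C4 carries O8 with the negative charge, a methoxymethyl group, the methylene carbon C7 with its methoxy group, and C6. C6 carries a methyl group and the carbonyl oxygen O9. C7-C6 forms and C4-C7 breaks, while O8-C4 rises to a double bond and C6-O9 drops to a single bond. In the product the negative charge stands on O9.

What can be reasoned from the structures alone? The forecaster reasoned that the alkoxide on C4 would push into the breaking bond, and that the carbonyl at C6 would accept the migrating carbon. It pictured C7 bridging C4 and C6 in a symmetric arrangement. C4 and C6 should be similarly substituted, so the two alkoxides should be of nearly equal stability. The forecaster concluded that a nearly thermoneutral step with a symmetric bridge would pass through a central transition state. It thought the migrating carbon would stand roughly equidistant from C4 and C6, with the forming bond slightly longer than the breaking one. A primary carbon should migrate reasonably well, though without the special ease of an aryl group or a hydride. The forecaster guessed a figure for the barrier and a length for each of the two bonds.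

What has to be known to test this? Lengths come to hand most directly. Take the bond that breaks: the path starts from C4-C7 at 1.57 Å at the reactant end of the path and reaches C4-C7 at 2.17 Å at the transition state. The forecast of 2.05 Å for C4-C7 came out 0.12 Å too short, which counts as a hit. For the bond that forms, the path ends with C7-C6 at 1.57 Å at the product end of the path, and its value at the transition state is C7-C6 at 2.19 Å at the transition state. The forecast of 2.12 Å for C7-C6 came out 0.07 Å too short, which counts as a hit. C7-C6 at the transition state, 2.19 Å, and C4-C7, 2.17 Å, are about the same.

What does reaching that geometry cost? Energies need a convention: barriers are counted from the reactant at its lowest located minimum; unless something else is named they are given in electronic energy, in a conductor-like polarizable continuum model of water, at ωB97X-D/def2-TZVP//B3LYP-D3(BJ)/ma-def2-SVP (with p functions on hydrogen); the geometries were optimised in that medium too. The two sides of the step are separated by a reaction energy of 2.5 kcal/mol in electronic energy between the separate, relaxed molecules of the two sides at ωB97X-D/def2-TZVP//B3LYP-D3(BJ)/ma-def2-SVP (with p functions on hydrogen) in a conductor-like polarizable continuum model of water. The climb itself is a barrier of 24.6 kcal/mol in electronic energy above the reactant at its lowest located minimum at ωB97X-D/def2-TZVP//B3LYP-D3(BJ)/ma-def2-SVP (with p functions on hydrogen) in a conductor-like polarizable continuum model of water. The blind forecast of 22.0 kcal/mol for the barrier in electronic energy above the reactant at its lowest located minimum at ωB97X-D/def2-TZVP//B3LYP-D3(BJ)/ma-def2-SVP (with p functions on hydrogen) in a conductor-like polarizable continuum model of water came out 2.6 kcal/mol too low.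

Is this one motion, and what moves in it? The transition state has a single imaginary frequency of 244i cm-1. C4-C7 makes up 67% of the stretching of the two forming and breaking bonds in the imaginary mode, and C7-C6 makes up 33% of the stretching of the two forming and breaking bonds in the imaginary mode. Along the path the bonds change in one stage.

How far has each bond come at that point? Lengths alone leave this open, and an electronic measure is needed: by bond order is meant the Wiberg bond order in the IAO basis, by charge the IAO charge, at B3LYP-D3(BJ)/ma-def2-SVP (with p functions on hydrogen). The calculation has C7-C6 with a bond order of 0.29 at the transition state and C4-C7 with a bond order of 0.34. The two carbon-oxygen bonds come in with O8-C4 with a bond order of 1.43 and C6-O9 with a bond order of 1.45. What of the carbons themselves? The migrating carbon has -0.06 e on C7 at the reactant end of the path and -0.15 e on C7 at the transition state. The carbon it leaves has 0.20 e on C4 at the reactant end of the path and 0.25 e on C4 at the transition state. The carbon it reaches has 0.37 e on C6 at the reactant end of the path and 0.30 e on C6 at the transition state.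

Progress can now be put on a scale. C7-C6 stands at 30% of its change in bond order, and C4-C7 stands at 64% of its change in bond order. C4-C7 is further along than C7-C6 at the transition state, with a synchronicity of 0.65 at the transition state. On average the two forming and breaking bonds stand at 47% of their change in bond order at the transition state. The blind forecast that the transition state would be central holds: this is a central transition state.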